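The forecaster could see the two drawn structures, `N[C:2](=O)[NH:5]N[CH:6]=[O:7]` and `N[C:2](=O)[O:7][CH:6]1N[NH:5]1`, and the list of bonds that change. It could see no energy, no length and no bond order.

What do the drawings alone say? N5 is bonded to C2 on one side and to a second nitrogen on the other, and that nitrogen carries the formyl carbon C6. In the product N5-C6 is a new bond, so a ring of three atoms closes from C6 and the two nitrogens. C2-O7 forms, N5-C2 breaks, and C6-O7 drops to a single bond. The carbamoyl group has thereby moved from nitrogen to oxygen.

How high should the barrier be? The forecaster reasoned that stretching N5-C2 would sacrifice the delocalisation of the nitrogen lone pair into the neighbouring carbonyl group. It reasoned that the small ring would make the product costly. It thought that a four-centre arrangement would give poor overlap for both forming bonds. The forecaster judged that donation from the terminal amino group on C2 could not offset these costs, and it expected a barrier above that of ordinary acyl transfers.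

Where should the saddle point lie? The forecaster assumed a product much above the reactant in energy, so it expected a transition state like the product. N5-C2 was expected to be substantially broken, and C2-O7 was expected to be fairly advanced.

Now the geometry. At the saddle point the reacting atoms N5, C2, O7 and C6 form a ring of four atoms. The bond being given up starts as N5-C2 measuring 1.40 Å at the reactant end of the path, and the optimised saddle point has N5-C2 measuring 1.72 Å at the transition state. The forecast of 1.98 Å for N5-C2 was 0.26 Å too long.

The next question is the distance between the migrating carbon and the oxygen that receives it. The calculation finds C2-O7 measuring 1.86 Å, on the way to C2-O7 measuring 1.37 Å at the product end of the path. On this distance, the blind forecast of 1.85 Å for C2-O7 at the transition state was 0.01 Å too short, which counts as a hit.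

How far have the bonds come? Here the charges are IAO charges and the bond orders are of Wiberg's kind, in the IAO basis. By that count N5-C6 stands at 84% of its change in bond order at the transition state, while N5-C2 stands at 47% of its change in bond order and C2-O7 stands at 40% of its change in bond order. Over the set, the three forming and breaking bonds have made 57% of their change in bond order on average. As for the place of the saddle point on the path, the blind forecast that the transition state would be late does not hold: the saddle point is central.

The energies remain. For these, energies are given in electronic energy at B3LYP-D3(BJ)/def2-SVP in the gas phase, unless something else is named, and a barrier is counted from the minimum at the reactant end of the path. The product end is reached with a reaction energy of 35.7 kcal/mol in electronic energy between the minima at the two ends of the path at B3LYP-D3(BJ)/def2-SVP in the gas phase. The climb to the four-membered saddle point is a barrier in electronic energy above the minimum at the reactant end of the path at B3LYP-D3(BJ)/def2-SVP in the gas phase that comes to 79.3 kcal/mol. The blind forecast of 55.0 kcal/mol for the barrier in electronic energy above the minimum at the reactant end of the path at B3LYP-D3(BJ)/def2-SVP in the gas phase was 24.3 kcal/mol too low. On the same geometries the more reliable ωB97M-V/def2-TZVP gives this step a barrier of 74.0 kcal/mol and a reaction energy of +28.6 kcal/mol.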